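How high is the barrier of this step, and how far does that number differ from one level of theory to another?

Begin with the ring of atoms in which the bonds change, and read it off the reaction as drawn: `CC(=O)[C:2]([CH:7]=[CH2:6])=[CH2:9].CC(=O)OC[CH:5]=[O:1]>>CC(=O)OC[C@H:5]1[CH2:6][CH:7]=[C:2](C(C)=O)[CH2:9][O:1]1`. Walk round it from C5, the carbon that carries the acetoxymethyl group: C5, C6, C7, C2, C9, O1, and back to C5. At the saddle point these reacting atoms form a ring of six atoms, and its shape is exo. As drawn, from left to right, this step is a hetero-Diels-Alder reaction of a diene with a heterodienophile.

Now the bonds. C6-C5 forms, and C9-O1 forms; these are the two new bonds. C5-O1 drops to a single bond. In the diene, C6-C7 and C2-C9 each drop to a single bond, and C7-C2 rises to a double bond. The product is a six-membered ring with one oxygen in it, with the acetyl group on C2 and the acetoxymethyl group on C5.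

The saddle point and the minima on both sides were optimised at B3LYP-D3(BJ)/def2-SVP. Every other level here is a single point on those geometries. Three questions are open. How high is the barrier at the level of the geometry? What do the other levels give for this saddle point? And how far does each of them stand from the first value?

The setting, unless another is named: electronic energy, B3LYP-D3(BJ)/def2-SVP, the gas phase, with a barrier measured from the separated molecules. For the climb to the saddle point, the calculation arrives at a barrier of 14.6 kcal/mol above the separated molecules, in electronic energy at B3LYP-D3(BJ)/def2-SVP in the gas phase. Now the other levels in turn. The first single point yields a barrier of 22.3 kcal/mol above the separated molecules, in electronic energy at B3LYP/def2-SVP//B3LYP-D3(BJ)/def2-SVP in the gas phase. The second brings a barrier of 14.9 kcal/mol above the separated molecules, in electronic energy at PBE0-D3(BJ)/def2-TZVP//B3LYP-D3(BJ)/def2-SVP in the gas phase. The third comes to a barrier of 18.3 kcal/mol above the separated molecules, in electronic energy at ωB97X-D/def2-SVP//B3LYP-D3(BJ)/def2-SVP in the gas phase.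

The energy of the whole step is the next thing to ask about. For the formation of `CC(=O)OC[C@H]1CC=C(C(C)=O)CO1` from the two reactants, the optimised structures have a reaction energy of -33.5 kcal/mol between the separate, relaxed molecules of the two sides, in electronic energy at B3LYP-D3(BJ)/def2-SVP in the gas phase. From the first single point comes a reaction energy of -27.7 kcal/mol between the separate, relaxed molecules of the two sides, in electronic energy at B3LYP/def2-SVP//B3LYP-D3(BJ)/def2-SVP in the gas phase. The second has a reaction energy of -37.3 kcal/mol between the separate, relaxed molecules of the two sides, in electronic energy at PBE0-D3(BJ)/def2-TZVP//B3LYP-D3(BJ)/def2-SVP in the gas phase. The third reports a reaction energy of -39.0 kcal/mol between the separate, relaxed molecules of the two sides, in electronic energy at ωB97X-D/def2-SVP//B3LYP-D3(BJ)/def2-SVP in the gas phase.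

That leaves the gaps between the barriers. Start with the dispersion term. At B3LYP-D3(BJ)/def2-SVP, in electronic energy, the D3(BJ) dispersion term lowers the barrier, counted from the separated molecules, by 7.7 kcal/mol. Turning to the second single point, set against B3LYP-D3(BJ)/def2-SVP, PBE0-D3(BJ)/def2-TZVP//B3LYP-D3(BJ)/def2-SVP moves the barrier, counted from the separated molecules, by 0.3 kcal/mol: the two values count as about the same; both barriers are in electronic energy in the gas phase. For the third, set against B3LYP-D3(BJ)/def2-SVP, ωB97X-D/def2-SVP//B3LYP-D3(BJ)/def2-SVP raises the barrier, counted from the separated molecules, by 3.7 kcal/mol; both barriers are in electronic energy in the gas phase.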